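The forecaster thought of one cyclic shift on seeing `C[S:9][O:1][CH2:8][C:6]#[C:4]c1cccnc1>>C[S@@:9](=[O:1])[C:4](c1cccnc1)=[C:6]=[CH2:8]`. As drawn, from left to right, this step is a [2,3]-sigmatropic rearrangement of a propargylic sulfenate to an allenyl sulfoxide. Read from the left, the reactant has a methyl group on S9, S9 bonded to O1, O1 bonded to the methylene carbon C8, and C8 bonded to C6. C6 and C4 share a triple bond, and C4 carries a pyridyl ring. In the product, S9 keeps its methyl group and is bonded to both O1 and C4, while C4, C6 and C8 make up an allene that ends in a methylene group. O1 stands between S9 and C8 in the reactant and is bonded to S9 alone in the product. The pyridyl ring stays on C4 in both structures. As drawn, C4-S9 forms and C8-O1 breaks. In the same step, C4-C6 drops to a double bond, C6-C8 rises to a double bond, and O1-S9 rises to a double bond. At the transition state, S9, O1, C8, C6 and C4 form a ring of five atoms.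

The forecaster thought that several features of the groups would make the step easy. The forecaster reasoned that soft, polarizable sulfur would gain a strong sulfur-oxygen double bond in the product. It reasoned that the step should therefore run strongly downhill. The forecaster pictured the sulfur lone pair attacking C4 and, mistakenly, electron density flowing from the carbon-oxygen bond into the new carbon-carbon double bond, which in such an attack is fed by the alkyne's π electrons while the carbon-oxygen pair leaves with oxygen. The forecaster assumed that the pyridyl ring on C4 would accept some negative charge and ease the approach of sulfur. The forecaster argued that the linear alkyne would pucker the ring of the transition state. It judged that the geometric demands should be easy to meet in a short rigid unit. The forecaster inferred a figure for the barrier from these points. The forecaster concluded that a strongly exothermic step should have an early transition state. The forecaster expected the forming carbon-sulfur bond to be still long there, and it expected the breaking carbon-oxygen bond to be stretched only in part.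

How high is the barrier? What follows is electronic energy at ωB97M-V/def2-TZVP on geometries from B3LYP-D3(BJ)/def2-SVP in the gas phase, with each barrier counted from the reactant at its lowest located minimum, wherever nothing else is named. The calculation gives a 22.6 kcal/mol barrier at ωB97M-V/def2-TZVP//B3LYP-D3(BJ)/def2-SVP in the gas phase, in electronic energy, above the reactant at its lowest located minimum. The blind forecast of 14.0 kcal/mol for the barrier in electronic energy above the reactant at its lowest located minimum at ωB97M-V/def2-TZVP//B3LYP-D3(BJ)/def2-SVP in the gas phase turned out 8.6 kcal/mol too low. Beside the barrier stands a reaction energy of -2.8 kcal/mol at ωB97M-V/def2-TZVP//B3LYP-D3(BJ)/def2-SVP in the gas phase, in electronic energy, between the reactant and the product, each at its lowest located minimum. At this level, the step is closer to thermoneutral than the forecaster expected.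

The geometry comes next, one bond at a time. For the bond between sulfur and the alkyne carbon, the computed path sets C4-S9 measuring 1.87 Å at the product end of the path beside C4-S9 measuring 2.30 Å at the transition state. The forecast of 2.40 Å for C4-S9 turned out 0.10 Å too long, which counts as a hit. For the bond that is cut, the optimised structures set C8-O1 measuring 1.43 Å at the reactant end of the path beside C8-O1 measuring 1.91 Å at the transition state. The forecast of 1.95 Å for C8-O1 turned out 0.04 Å too long, which counts as a hit.

What do the bond orders of the ring look like? Bond orders are Wiberg bond orders in the IAO basis and charges are IAO charges, at B3LYP-D3(BJ)/def2-SVP. The two bonds drawn as forming and breaking carry a bond order of 0.40 for C4-S9 at the transition state and a bond order of 0.46 for C8-O1. The carbon chain and the sulfur-oxygen link show a bond order of 1.44 for C6-C8, a bond order of 2.22 for C4-C6 and a bond order of 1.13 for O1-S9.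

Where do the charges stand on sulfur and oxygen? The pair opens with S9 with a charge of 0.33 e at the reactant end of the path and O1 with a charge of -0.49 e. Then come S9 with a charge of 0.70 e at the transition state and O1 with a charge of -0.65 e.

How far has each bond travelled? C4-S9 has covered 51% of the way to its product bond order, and C8-O1 has covered 52% of the way to its product bond order. The two forming and breaking bonds have made 52% of their change in bond order on average. At the transition state, C8-O1 and C4-S9 are about equally far along. The blind forecast that the transition state would be early does not hold: the transition state is central.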